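`N[O:6][C@@H:7](N)[CH2:1][CH3:9]`

On the reactant side an amino group and an oxygen carrying a second amino group sit on one carbon, C7, and a methyl carbon, C9, sits on the neighbouring methylene carbon, C1, as the reaction shows: `N[O:6][C@@H:7](N)[CH2:1][CH3:9]>>N[O:6][CH2:1][C@@H:7](N)[CH3:9]`. The steps of one class all share one pattern of changing bonds between the same elements; in this step a carbon-carbon bond forms, a carbon-oxygen bond forms, a carbon-carbon bond breaks and a carbon-oxygen bond breaks; the members are steps that start from one molecule, taken from two public data sets and computed anew. For the class it counts which bonds change and which of them share an atom, nothing else in the molecule; no member has more than 10 non-hydrogen atoms. The reactant `[CH3:9][CH2:1][C@H:7](N)[O:6]N` is an open chain of three carbons, running from the methyl carbon C9 through C1 to C7. C7 is a stereocentre and bears one hydrogen, the amino nitrogen, O6 and C1. C1 bears two hydrogens, and C9 bears three. O6 is a bridging oxygen between C7 and the terminal amino group. Four bonds change: C1-C9 breaks, C7-O6 breaks, C7-C9 forms and C1-O6 forms. At the saddle point the reacting atoms C7, O6, C1 and C9 form a ring of four atoms, and each of these four bonds is a side of that ring. In the product `[CH3:9][C@H:7](N)[CH2:1][O:6]N`, C1 is a methylene carbon bonded to O6, and C7 is a stereocentre bearing the amino nitrogen, one hydrogen and C9 as its methyl group. Electronic energies in the gas phase, barriers from the minimum at the reactant end of the path; both levels on geometries from B3LYP-D3(BJ)/def2-SVP. This step's barrier reads 90.4 kcal/mol at B3LYP-D3(BJ)/def2-SVP and 95.4 kcal/mol at ωB97M-V/def2-TZVP, a move by +5.0 kcal/mol. The 95 steps of its class computed alike show +4.9 kcal/mol in the median for that change, eight of ten between +1.5 kcal/mol and +8.1 kcal/mol: this step lies inside that span. The rule to carry over to a next step of this class computed alike: barrier at B3LYP-D3(BJ)/def2-SVP plus the class's median gives the barrier at ωB97M-V/def2-TZVP, within 3.4 kcal/mol for eight of ten or more of the steps counted. On this step itself the barrier at B3LYP-D3(BJ)/def2-SVP lies 5.0 kcal/mol from the one at ωB97M-V/def2-TZVP; the median added brings it to 95.3 kcal/mol, 0.1 kcal/mol away: within the allowance. The 95 steps counted include this step.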